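`CC[C:9](=O)[O:4]/[C:8](C)=[N:5]/C`

C9 carries an ethyl group and a doubly bonded oxygen, and its remaining bond runs to O4. O4 links C9 to C8, which carries a methyl group and a double bond to N5. N5 carries a methyl group of its own, and the drawing gives it no bond to C9. The step as drawn is `CC[C:9](=O)[O:4]/[C:8](C)=[N:5]/C>>CC[C:9](=O)[N:5](C)[C:8](C)=[O:4]`. As drawn, from left to right, this step is a Mumm rearrangement.

Reading across the arrow, N5-C9 forms and O4-C9 breaks. C8-O4 rises to a double bond and C8-N5 drops to a single bond. N5 then carries C9, C8 and its methyl group, and O4 is bonded to C8 alone.

From the structures one would expect the lone pair on N5 to attack C9. The forecaster pictured the carbonyl at C9 taking up the incoming electrons as N5 came in. The forecaster reasoned that O4 could let go only after that uptake, so N5-C9 should form before O4-C9 breaks. The path should then have one barrier, yet the two bond events would come one after the other, and the profile should show two stages around that barrier. Counting both bond changes, the transition state should be central. The forecaster reasoned that poor alignment of the lone pair on N5 with the carbonyl at C9 should push the barrier up, and that the lack of any solvent or catalyst should do the same. Against that, the intramolecular nature of the step and the pull toward the product should hold the barrier back.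

Now the path itself, from the reactant end. Energies are given in electronic energy at B3LYP-D3(BJ)/def2-SVP in the gas phase, unless something else is named, and a barrier is counted from the minimum at the reactant end of the path. For the bonds, by bond order is meant the Wiberg bond order in the IAO basis, by charge the IAO charge. The atoms to watch are N5, C9 and O4: 1% into the stretch of the path in which the bonds change, the electronic energy at B3LYP-D3(BJ)/def2-SVP in the gas phase stands at 2.4 kcal/mol above the minimum at the reactant end of the path; N5-C9 is 2.41 Å long (bond order 0.04), O4-C9 is 1.42 Å long (0.87).

Where does the transition state lie? The transition state comes at 33% of the stretch of the path in which the bonds change. The blind forecast that the transition state would be central holds: judged by how far the bond changes have come at the transition state, 45% on average (under 40% early, over 60% late), the transition state is central; the per cent of the stretch says where it lies on the way, which is another measure. The height of the saddle point comes out as a 17.3 kcal/mol barrier in electronic energy above the minimum at the reactant end of the path at ωB97M-V/def2-TZVP//B3LYP-D3(BJ)/def2-SVP in the gas phase. Beside it stands a 16.2 kcal/mol barrier in electronic energy above the minimum at the reactant end of the path at B3LYP-D3(BJ)/def2-SVP in the gas phase. The blind forecast of 30.0 kcal/mol for the barrier in electronic energy above the minimum at the reactant end of the path at B3LYP-D3(BJ)/def2-SVP in the gas phase lies 13.8 kcal/mol over the calculated value.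

Do N5-C9 and O4-C9 change together or one after the other? The blind forecast that N5-C9 would change before O4-C9 along the path stays open: the calculation does not settle it. For each bond separately, N5-C9 is half changed at 37% of the stretch of the path in which the bonds change, and O4-C9 is half changed at 33% of that stretch.

How many stages does the path run in? The blind forecast that the path would run in two stages does not hold: the path runs in one stage.

Now C9 between N5 and O4: 49% into the stretch of the path in which the bonds change, the electronic energy at B3LYP-D3(BJ)/def2-SVP in the gas phase stands at 4.8 kcal/mol above the minimum at the reactant end of the path; N5-C9 is 1.57 Å long (bond order 0.79), O4-C9 is 2.12 Å long (0.14). At 49% of that stretch the path is not yet at its end: the energy there lies 25.7 kcal/mol above the minimum at the product end of the path. For the step as a whole, the calculation gives a -20.9 kcal/mol reaction energy in electronic energy between the minima at the two ends of the path at B3LYP-D3(BJ)/def2-SVP in the gas phase.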